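On the left of `C=C([CH:6]=[C:3]=[CH2:8])[NH:7]C>>C=C1[CH-:6][C:3](=[CH2:8])[NH+:7]1C`, N7 carries a methyl group and one hydrogen, and C3 is the middle carbon of an allene with C6 and the methylene C8 on either side. The bonds that change in this step: a carbon-nitrogen bond forms and a carbon-carbon double bond becomes a single bond; the members of its class, steps that start from one molecule, drawn from a public data set and recomputed here, share this pattern. In the steps of one class the same bonds change and the same ones share an atom; the members have at most 10 non-hydrogen atoms. The reactant is an open-chain secondary amine and an allene in one molecule. An unlabelled carbon joins N7 to C6 and carries a terminal methylene of its own; C6 bears one hydrogen, and C3 bears none. Between N7 and C3 stand two atoms, that unlabelled carbon and C6. In the step, N7-C3 forms, and C3-C6 drops to a single bond. The new bond runs from the nitrogen to the middle of the allene, and neither end of the allene takes part in it. The product holds a four-membered ring of one nitrogen and three carbons, and both methylene groups stand outside that ring. N7 now bears a formal positive charge along with its hydrogen and methyl group, C6 bears a formal negative charge along with its one hydrogen, and C3 bears the double bond to C8. The geometries come from B3LYP-D3(BJ)/def2-SVP; the barriers, electronic energies in the gas phase, count from the minimum at the reactant end of the path. At B3LYP-D3(BJ)/def2-SVP this step's barrier is 42.6 kcal/mol, at ωB97M-V/def2-TZVP 43.9 kcal/mol: a move by +1.3 kcal/mol. The class's own record, 96 steps computed alike: a median move of -0.5 kcal/mol, eight of ten from -3.4 kcal/mol to +2.8 kcal/mol: this step lies inside that span. The class's median move is small, -0.5 kcal/mol, so it is the allowance that counts; take the barrier at B3LYP-D3(BJ)/def2-SVP of a next step computed alike and add the median of its class; the barrier at ωB97M-V/def2-TZVP should lie within 3.3 kcal/mol of that: the sum lay that near in eight of ten or more of the steps counted. Left as it stands, this step's 42.6 kcal/mol at B3LYP-D3(BJ)/def2-SVP lies 1.3 kcal/mol from its barrier at ωB97M-V/def2-TZVP; with the median added the sum reads 42.1 kcal/mol and misses by 1.8 kcal/mol: within the allowance; here the barrier at B3LYP-D3(BJ)/def2-SVP taken as it is lies nearer than the sum. This step belongs to the 96 steps counted.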